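`C[Si](C)(C)[N:6]=[N+:5]=[N-:2].C[C:3]#[C:8]Br`

Two bonds have to be made, N6-C3 and N2-C8, and no bond has to be broken outright: `C[Si](C)(C)[N:6]=[N+:5]=[N-:2].C[C:3]#[C:8]Br>>C[Si](C)(C)[n:6]1[n:5][n:2][c:8](Br)[c:3]1C`. The step drawn here, read from left to right, is a 1,3-dipolar cycloaddition of an azide to an alkyne. The azide `C[Si](C)(C)[N:6]=[N+:5]=[N-:2]` is a chain of three nitrogen atoms, N6, N5 and N2, with a trimethylsilyl group on N6, a formal positive charge on N5 and a formal negative charge on N2. The alkyne `C[C:3]#[C:8]Br` has its triple bond between C3 and C8; C3 carries a methyl group and C8 a bromine atom. The product `C[c:3]1[c:8](Br)[n:2][n:5][n:6]1[Si](C)(C)C` is a triazole, a ring of five atoms in which N5 stands between N6 and N2, and the bond between C3 and C8 lies opposite N5. Each new bond joins one end of the azide chain to one alkyne carbon: the silylated nitrogen N6 is bonded to the methyl-bearing C3, and N2 is bonded to the bromine-bearing C8. The formal charges of N5 and N2 are absent from the drawn product, in which neither of these two nitrogen atoms carries a substituent. One set of geometries, optimised at B3LYP-D3(BJ)/def2-SVP, serves both levels; all energies are electronic energies in the gas phase; by reaction energy is meant the difference between the separate, relaxed molecules of the two sides. This step's reaction energy is -68.9 kcal/mol at B3LYP-D3(BJ)/def2-SVP and -61.5 kcal/mol at B3LYP-D3(BJ)/def2-TZVP; that is a shift of +7.4 kcal/mol. For this class (427 counted steps), the median shift is +8.2 kcal/mol, with eight of ten between +7.1 kcal/mol and +9.3 kcal/mol; among those counted, this step lies inside that span. For a further step of this class, its reaction energy at B3LYP-D3(BJ)/def2-SVP plus 8.2 kcal/mol stands for the one at B3LYP-D3(BJ)/def2-TZVP, usually to within 1.1 kcal/mol, as far as that span reaches from the median; what the margin covers is the shift's spread among the counted steps, not the error of either level. On this step: -68.9 kcal/mol plus 8.2 kcal/mol gives -60.7 kcal/mol; at B3LYP-D3(BJ)/def2-TZVP the calculation gives -61.5 kcal/mol; 0.8 kcal/mol apart, inside the margin.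

How often such an estimate holds was counted on some computed cases of the class; for further cases it may hold less often.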